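`CN1[CH2:9][CH:6]=[C:7](Cl)[CH2:8]1>>Cn1[cH:9][cH:6][c:7](Cl)[cH:8]1.[H][H]`

`CN1[CH2:9][CH:6]=[CH:7][CH2:8]1>>Cn1[cH:9][cH:6][cH:7][cH:8]1.[H][H]`

The pair shown is made of two reactions of a single class: from left to right as drawn, a loss of dihydrogen from a five-membered ring (a 1,4-elimination across the ring) each time.

The two reactions differ at one position: C7 bears a chlorine atom in the chloro member and a hydrogen atom in the hydrogen member. On the left-hand side of each stands a five-membered ring of four carbons and a nitrogen that bears a methyl group; C9 and C8, the ring carbons bonded to that nitrogen, carry two hydrogens each, and C6 and C7 share the double bond. On the right-hand side stand dihydrogen and the ring with one hydrogen left on each of C9 and C8. H9-H8 is the new bond; H9-C9 and C8-H8 are gone. In the ring, C9-C6 and C7-C8 gain double-bond character, and C6-C7 drops to a single bond. On both sides the varied group stands on C7, which is bonded to C8, while C6 lies between C7 and C9.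

Which member has the lower, that is the more negative, reaction energy is said only for differences above 1.0 kcal/mol; gas phase and electronic energy are common to the four reaction energies; at neither level is a structure relaxed again: reactants and products stand as optimised at B3LYP-D3(BJ)/def2-SVP; right-hand side less left-hand side, taken between the separate, relaxed molecules of the two sides: that is either member's reaction energy.

The reaction energies at M06-2X/def2-TZVP are 5.7 kcal/mol (the chloro member) and 3.1 kcal/mol (the hydrogen member); the difference comes to 2.6 kcal/mol, and the lower value belongs to the hydrogen member.

The chloro member's reaction energy at ωB97M-V/def2-TZVP amounts to 7.7 kcal/mol, the hydrogen member's to 5.3 kcal/mol: a difference of 2.4 kcal/mol, and the hydrogen member lies lower.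

Subtracting the chloro member's reaction energy from the hydrogen member's gives the energy of a formal exchange: the hydrogen member's reaction forwards, the chloro member's backwards.

As the level changes, the chloro member's reaction energy shifts by +2.0 kcal/mol, the hydrogen member's by +2.2 kcal/mol: the difference goes from -2.6 kcal/mol to -2.4 kcal/mol, a change of 0.2 kcal/mol.

For this class the count runs over 213 pairs, which draw on 178 reactions: one reaction energy shifts by 1.3 kcal/mol and a pair's difference by 0.1 kcal/mol (median sizes); in eight pairs out of ten the difference changes by 0.2 kcal/mol at most; for the 90 pairs that can be ranked at M06-2X/def2-TZVP, the ranking at ωB97M-V/def2-TZVP is the same in 87, reversed in none and too close to call in 3; this pair is part of that count.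

For one more pair from the class, take the difference as it stands at M06-2X/def2-TZVP and use that value at ωB97M-V/def2-TZVP: eight pairs out of ten stay within 0.2 kcal/mol; the ranking is kept in 87 of 90 ranked pairs; single reaction energies are shifted at least twice as much, 1.3 kcal/mol against 0.1 kcal/mol in the median; the 0.2 kcal/mol reflects how the differences scatter, not how accurate either level is.

Held against that rule, this pair's difference changes by 0.2 kcal/mol, within the rule's 0.2 kcal/mol; the hydrogen member stays the lower member, at M06-2X/def2-TZVP and at ωB97M-V/def2-TZVP.

How often such an estimate holds was counted on some computed cases of the class; for further cases it may hold less often.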